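Bonds to make and break in `C[C:4](=[O:9])[C:5](c1ccncc1)=[C:10]=[O:7].C[C:3]#[CH:2]>>C[c:4]1[o:9][cH:2][c:3](C)[c:10](=[O:7])[c:5]1-c1ccncc1`: two form, O9-C2 and C10-C3, and none breaks. As drawn, from left to right, this step is a [4+2] cycloaddition of an alpha-oxoketene with an alkyne to a 4H-pyran-4-one.

Start with the alpha-oxoketene and walk its chain. A methyl group sits on C4, and C4 carries the ketone oxygen O9. C4 is joined by a single bond to C5, and C5 by a double bond to C10. C10 carries O7 through a second double bond, so C10 is the middle carbon of the ketene unit. C5 also bears a pyridine ring, bonded through the ring carbon opposite the ring nitrogen. That ring and the methyl group on C4 have no bond on the list of changes. The reacting stretch of this molecule is O9, C4, C5 and C10, with O9 and C10 as its two ends.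

The other molecule is propyne. C2 is the terminal carbon and carries the one hydrogen, C3 carries a methyl group, and C2-C3 is the triple bond. Mind the pairing: O9 bonds to the hydrogen-bearing C2, and C10 bonds to the methyl-bearing C3.

Inside the old chain, O9-C4 drops to a single bond, C4-C5 rises to a double bond and C5-C10 drops to a single bond. C2-C3 is a double bond as drawn in the product. C10-O7 is drawn double on both sides.

What is new is a six-membered ring of one oxygen and five carbons. O9 is now the ring oxygen, between C4 and C2, and C10 is now a ring ketone carbon, bonded to C3 and C5.

The geometries come from B3LYP-D3(BJ)/def2-SVP; the barriers, electronic energies in the gas phase, count from the separated molecules. This step's barrier reads 18.4 kcal/mol at B3LYP-D3(BJ)/def2-SVP and 21.6 kcal/mol at B3LYP-D3(BJ)/def2-TZVP, a move by +3.2 kcal/mol. That move has a median of +3.4 kcal/mol in its class (47 steps computed alike) and runs from +2.9 kcal/mol to +4.1 kcal/mol in eight of ten: this step lies inside that span. Add the class's median to a barrier at B3LYP-D3(BJ)/def2-SVP: in eight of ten or more of these steps the sum lay within 0.7 kcal/mol of the barrier at B3LYP-D3(BJ)/def2-TZVP; on a next step of the class allow for as much. On this step itself 18.4 kcal/mol with the median added gives 21.8 kcal/mol, 0.2 kcal/mol from the 21.6 kcal/mol at B3LYP-D3(BJ)/def2-TZVP: within that allowance.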